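Question: for the ring opening `CO[C@H:8]1[CH2:7][C@H:1]1O>>CO[CH2:8]/[CH:7]=[CH:1]\O`, what does a forecast made from the structures alone say about the barrier, the bond lengths and the position of the transition state, and what does the calculation return for each?

The forecaster thought at once of a thermal opening of a cyclopropane coupled to a shift of a hydrogen atom from one ring carbon to its neighbour. The drawn structures show what must happen. The reactant `CO[C@H:8]1[CH2:7][C@H:1]1O` is a ring of three carbons, C8 with a methoxy group, C1 with a hydroxyl group, and C7 as the methylene carbon. H7 leaves C7, so C7-H7 breaks, and C8-H7 forms. The ring bond C8-C1 breaks, and C7-C1 rises to a double bond, which gives the open chain `COC/C=C\O`.

The forecaster reasoned that a step of this kind should be costly, since the energy released by opening the ring was thought to fall short of what the stretching of a carbon-carbon bond and the moving of a hydrogen would demand. It reasoned further that the oxygen lone pairs on both ends of C8-C1 should stabilise the radical or partly positive character expected to develop there as the bond lengthens. The cleavage should therefore be eased, and the barrier was expected to lie below that of a ring without substituents while remaining costly. The forecaster pictured C8-C1 as stretched past bonding at the transition state. C8-H7 was expected to be only partly formed at that point. Because the ring bond should be almost gone and the double bond should be forming, the forecaster concluded that the transition state would lie late on the path.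

Now the calculation, geometry before energy. The reacting atoms form a ring of four atoms at the saddle point, which has a single imaginary frequency of 416i cm-1. The forming bond is taken up at the start: the optimised structure has C8-H7 measuring 1.16 Å at the transition state, against C8-H7 measuring 1.11 Å at the product end of the path. The blind forecast of 1.42 Å for C8-H7 at the transition state came out 0.26 Å too long. The hydrogen's old bond is next, with C7-H7 measuring 1.09 Å at the reactant end of the path and C7-H7 measuring 1.63 Å at the transition state. On the motion along the imaginary mode, of the stretching of the three forming and breaking bonds in the imaginary mode, C7-H7 makes up 89%. The ring bond then comes into view, with C8-C1 measuring 1.50 Å at the reactant end of the path and C8-C1 measuring 1.58 Å at the transition state. For this distance, the forecast of 2.40 Å for C8-C1 came out 0.82 Å too long.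

How far has each bond come? A word on terms is needed here: by bond order is meant the Wiberg bond order in the IAO basis, by charge the IAO charge, at B3LYP-D3(BJ)/def2-SVP. For the two bonds to hydrogen, C8-H7 has covered 79% of the way to its product bond order at the transition state, and C7-H7 has covered 80% of the way to its product bond order. For the ring bond, C8-C1 has covered 13% of the way to its product bond order, and the saddle point shows a bond order of 1.13 for C7-C1. As to the sequence, along the path C8-H7 changes before C8-C1, and along the path C8-C1 lags behind C7-H7. The path has a single stage. Over the whole set, the three forming and breaking bonds have made 57% of their change in bond order on average at the transition state. On the position, the blind forecast that the transition state would be late does not hold: the transition state is central.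

The energies remain, and their convention comes with them: barriers are counted from the minimum at the reactant end of the path; unless something else is named they are given in electronic energy, in the gas phase, at ωB97M-V/def2-TZVP//B3LYP-D3(BJ)/def2-SVP. The opening of the ring has a reaction energy in electronic energy between the minima at the two ends of the path at ωB97M-V/def2-TZVP//B3LYP-D3(BJ)/def2-SVP in the gas phase that comes to -11.9 kcal/mol. How high is the saddle point? The geometry level itself yields a barrier in electronic energy above the minimum at the reactant end of the path at B3LYP-D3(BJ)/def2-SVP in the gas phase that comes to 72.3 kcal/mol. A second functional returns a barrier in electronic energy above the minimum at the reactant end of the path at M06-2X/def2-TZVP//B3LYP-D3(BJ)/def2-SVP in the gas phase that comes to 71.6 kcal/mol. The reference value is a barrier in electronic energy above the minimum at the reactant end of the path at ωB97M-V/def2-TZVP//B3LYP-D3(BJ)/def2-SVP in the gas phase that comes to 68.7 kcal/mol. The blind forecast of 57.0 kcal/mol for the barrier in electronic energy above the minimum at the reactant end of the path at ωB97M-V/def2-TZVP//B3LYP-D3(BJ)/def2-SVP in the gas phase came out 11.7 kcal/mol too low.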